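Read the drawing of the step first: `CCC[C:9]1=[CH:5][C@@H:7](C)[S:3](=O)(=O)[CH2:8]1>>CCC[C:9](/[CH:5]=[CH:7]/C)=[CH2:8].O=[S:3]=O`. The ring has five atoms. S3 carries two oxygens and is bonded to C7 and C8. C7 bears a methyl group, C8 is a bare methylene, and C9 bears the propyl group. C5 carries only a hydrogen and is double-bonded to C9. C7-S3 and C8-S3 break in the same step. C5-C9 drops to a single bond, while C7-C5 and C9-C8 rise to double bonds.

The step drawn here, read from left to right, is a cheletropic loss of sulfur dioxide from a 3-sulfolene to a diene.

The forecaster expected the methyl group on C7 to help the break at that carbon and to lower both the barrier and the reaction energy somewhat. To the forecaster the propyl group on C9 would add mild stabilization to the conjugated diene. The forecaster reasoned that a ring of this kind would give up its sulfur dioxide only on heating and that the alkyl help should place the barrier a bit under that of the parent ring. The forecaster reasoned that losing both bonds to sulfur would cost electronic energy. The forecaster expected the alkylated diene to recover part of that cost and the step to end uphill.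

For the energies that come now, the level is ωB97M-V/def2-TZVP//B3LYP-D3(BJ)/def2-SVP in the gas phase and the energies are given in electronic energy, unless something else is named; a barrier is counted from the reactant at its lowest located minimum. The calculation gives the step a barrier of 33.3 kcal/mol in electronic energy above the reactant at its lowest located minimum at ωB97M-V/def2-TZVP//B3LYP-D3(BJ)/def2-SVP in the gas phase. The blind forecast of 31.0 kcal/mol for the barrier in electronic energy above the reactant at its lowest located minimum at ωB97M-V/def2-TZVP//B3LYP-D3(BJ)/def2-SVP in the gas phase came out 2.3 kcal/mol too low.

Next, the kind of energy. With zero-point energy counted, the step has a barrier of 31.2 kcal/mol in electronic energy with zero-point energy above the reactant at its lowest located minimum at ωB97M-V/def2-TZVP//B3LYP-D3(BJ)/def2-SVP in the gas phase. The enthalpy of activation is the heat content of the saddle point minus that of the reactant, with vibrational and thermal energy included. The step shows a barrier of 31.6 kcal/mol in enthalpy above the reactant at its lowest located minimum at ωB97M-V/def2-TZVP//B3LYP-D3(BJ)/def2-SVP in the gas phase. Free energy brings a barrier of 30.5 kcal/mol in free energy (harmonic, 1 atm) above the reactant at its lowest located minimum at ωB97M-V/def2-TZVP//B3LYP-D3(BJ)/def2-SVP in the gas phase. The Grimme treatment of low modes gives a barrier of 30.5 kcal/mol in free energy (low modes after Grimme, 1 atm) above the reactant at its lowest located minimum at ωB97M-V/def2-TZVP//B3LYP-D3(BJ)/def2-SVP in the gas phase. A change of standard state alone gives a barrier of 30.5 kcal/mol in free energy (harmonic, 1 M) above the reactant at its lowest located minimum at ωB97M-V/def2-TZVP//B3LYP-D3(BJ)/def2-SVP in the gas phase. With both changes, the step has a barrier of 30.5 kcal/mol in free energy (low modes after Grimme, 1 M) above the reactant at its lowest located minimum at ωB97M-V/def2-TZVP//B3LYP-D3(BJ)/def2-SVP in the gas phase.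

Now the level of theory, on unchanged structures. Keeping the structures of the saddle point and of the minima on both sides as B3LYP-D3(BJ)/def2-SVP gave them, the barrier in electronic energy above the reactant at its lowest located minimum in the gas phase is 19.5 kcal/mol at B3LYP-D3(BJ)/def2-SVP, 28.3 kcal/mol at ωB97X-D/6-311+G(d,p), 32.6 kcal/mol at ωB97X-D/def2-TZVP and 33.3 kcal/mol at ωB97M-V/def2-TZVP. Set against the level that made the geometries, going from B3LYP-D3(BJ)/def2-SVP to ωB97X-D/6-311+G(d,p)//B3LYP-D3(BJ)/def2-SVP, in electronic energy in the gas phase, raises the barrier, counted from the reactant at its lowest located minimum, by 8.8 kcal/mol. In the same comparison, going from B3LYP-D3(BJ)/def2-SVP to ωB97X-D/def2-TZVP//B3LYP-D3(BJ)/def2-SVP, in electronic energy in the gas phase, raises the barrier, counted from the reactant at its lowest located minimum, by 13.1 kcal/mol.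

Last comes where the step leads. The path ends with a reaction energy in electronic energy between the minima at the two ends of the path at ωB97M-V/def2-TZVP//B3LYP-D3(BJ)/def2-SVP in the gas phase that comes to 17.2 kcal/mol. The same path shows a reaction energy in electronic energy between the minima at the two ends of the path at B3LYP-D3(BJ)/def2-SVP in the gas phase that comes to 5.1 kcal/mol. The step also has a reaction energy in electronic energy between the separate, relaxed molecules of the two sides at ωB97M-V/def2-TZVP//B3LYP-D3(BJ)/def2-SVP in the gas phase that comes to 19.2 kcal/mol. The blind forecast of 14.0 kcal/mol for the reaction energy in electronic energy between the separate, relaxed molecules of the two sides at ωB97M-V/def2-TZVP//B3LYP-D3(BJ)/def2-SVP in the gas phase came out 5.2 kcal/mol too low.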